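What could the forecaster see, and what was hidden from it? It saw the two drawn structures, the list of bonds that change, and the method to be used. It saw no energy, no distance and no bond order. The starting structure is `N[c:3]1[nH]c[cH:1][c:9](=[O:5])[cH:2]1`, a six-membered ring that carries an amino group on C3 and a carbonyl oxygen O5 on C9. The product is `N[C:3]1([CH:2]=[C:9]=[O:5])NC=[CH:1]1`, in which C3 has four single bonds and belongs to a four-membered ring. In the drawing, C3-C1 forms and C9-C1 breaks. C1 therefore moves from one end of the chain C9, C2, C3 to the other end. C3-C2 drops to a single bond, and C9-C2 rises to a double bond next to the carbonyl group, which leaves a cumulated unit hanging from C3.

How would somebody argue from that alone? The forecaster reasoned that the delocalised six-membered ring has to be given up and that a small ring with a cumulated side chain is a poor return for it. It thought that a shift of carbon across three atoms has no easy route, so it expected a costly crossing. The forecaster argued that the amino group and the ring nitrogen next to C3 would ease the cost somewhat, and that the oxygen on C9 would help as well. The forecaster concluded that these aids could not offset what is given up. It reasoned further that so unfavourable a step should have a saddle point that looks like the product. The new bond was therefore expected to be well developed there, and the old bond was expected to be stretched beyond the new one.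

What has to be known before any of this can be weighed? The geometry of the saddle point comes before anything else. There the reacting atoms form a ring of four atoms. For scale, the optimised product has a C3-C1 distance of 1.55 Å at the product end of the path. The new contact shows a C3-C1 distance of 1.89 Å at the transition state. On this distance, the forecast of 1.85 Å for C3-C1 was 0.04 Å too short, which counts as a hit. The other bond needs its own reference too, which is a C9-C1 distance of 1.48 Å at the reactant end of the path. In the computed saddle-point structure one finds a C9-C1 distance of 1.74 Å at the transition state. The forecast of 2.05 Å for C9-C1 was 0.31 Å too long.

Distances tell only part of how far a bond has come, and a second yardstick is needed. A word on terms: by bond order is meant the Wiberg bond order in the IAO basis, by charge the IAO charge, at B3LYP-D3(BJ)/def2-SVP. By that yardstick, C3-C1 has covered 56% of the way to its product bond order at the transition state. For its partner, C9-C1 has covered 41% of the way to its product bond order. Averaged over the pair, the two forming and breaking bonds have made 49% of their change in bond order on average. Where along the path does that place the saddle point? The blind forecast that the transition state would be late does not hold: the transition state is central.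

How high is the crossing? The convention has to be fixed before the answer: unless something else is named, an energy here is an electronic energy at ωB97M-V/def2-TZVP on geometries from B3LYP-D3(BJ)/def2-SVP in the gas phase, and a barrier is counted from the minimum at the reactant end of the path. The two minima are separated by a 61.1 kcal/mol reaction energy in electronic energy between the minima at the two ends of the path at ωB97M-V/def2-TZVP//B3LYP-D3(BJ)/def2-SVP in the gas phase. The calculation finds a 91.3 kcal/mol barrier in electronic energy above the minimum at the reactant end of the path at ωB97M-V/def2-TZVP//B3LYP-D3(BJ)/def2-SVP in the gas phase. As to the height, the blind forecast of 70.0 kcal/mol for the barrier in electronic energy above the minimum at the reactant end of the path at ωB97M-V/def2-TZVP//B3LYP-D3(BJ)/def2-SVP in the gas phase was 21.3 kcal/mol too low.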